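`C/[CH:7]=[CH:3]\OC(F)(F)F.Fc1cc(F)cc([C:6](=[O:2])[O:9][OH:5])c1`

Look at the double bond: you will see that C7 carries a methyl group and C3 carries a trifluoromethoxy group. In the other molecule, O5 carries H5 and is bonded to O9, and O9 sits on the carbonyl carbon C6, which is attached to a ring with two fluorine atoms. Written out, the step is `C/[CH:7]=[CH:3]\OC(F)(F)F.Fc1cc(F)cc([C:6](=[O:2])[O:9][OH:5])c1>>C[C@@H:7]1[C@H:3](OC(F)(F)F)[O:5]1.Fc1cc(F)cc([C:6]([OH:2])=[O:9])c1`. The step drawn here, read from left to right, is an epoxidation of an alkene by a peracid (the Prilezhaev reaction).

Which bonds must change? C7-O5 and C3-O5 form, O5-H5 and O5-O9 break, and H5-O2 forms. C7-C3 drops to a single bond and C6-O2 drops to a single bond, while O9-C6 rises to a double bond.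

How high should the barrier be? The forecaster reasoned that the trifluoromethyl group would largely cancel the donation of the ether oxygen to the double bond. The methyl group should give a small boost. The two fluorine atoms should stabilise the departing carboxylate-like fragment. The forecaster reasoned that the activated peracid should pull the barrier slightly down and the fluorinated ether group slightly up.

And the overall energy? The forecaster reasoned that a weak peroxide bond and the alkene pi bond would be exchanged for two strong carbon-oxygen single bonds. It reasoned that the new ring would give some of that back, and that the step should still release energy.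

So what does the calculation say? The level is ωB97M-V/def2-TZVP//B3LYP-D3(BJ)/def2-SVP in the gas phase, the energies are given in electronic energy and a barrier is counted from the separated molecules, unless something else is named. For this step you get a barrier of 21.7 kcal/mol at ωB97M-V/def2-TZVP//B3LYP-D3(BJ)/def2-SVP in the gas phase, in electronic energy, above the separated molecules. The blind forecast of 15.0 kcal/mol for the barrier in electronic energy above the separated molecules at ωB97M-V/def2-TZVP//B3LYP-D3(BJ)/def2-SVP in the gas phase turned out 6.7 kcal/mol too low.

Now change the kind of energy. With zero-point energy you have a barrier of 21.5 kcal/mol at ωB97M-V/def2-TZVP//B3LYP-D3(BJ)/def2-SVP in the gas phase, in electronic energy with zero-point energy, above the separated molecules. The enthalpy of activation is the difference in enthalpy between the saddle point and the separated reactants. For this step that is a barrier of 21.5 kcal/mol at ωB97M-V/def2-TZVP//B3LYP-D3(BJ)/def2-SVP in the gas phase, in enthalpy, above the separated molecules. What about free energy? There you meet a barrier of 32.6 kcal/mol at ωB97M-V/def2-TZVP//B3LYP-D3(BJ)/def2-SVP in the gas phase, in free energy (harmonic, 1 atm), above the separated molecules. Treating the low modes after Grimme gives a barrier of 34.9 kcal/mol at ωB97M-V/def2-TZVP//B3LYP-D3(BJ)/def2-SVP in the gas phase, in free energy (low modes after Grimme, 1 atm), above the separated molecules. Change the standard state and the harmonic value becomes a barrier of 30.7 kcal/mol at ωB97M-V/def2-TZVP//B3LYP-D3(BJ)/def2-SVP in the gas phase, in free energy (harmonic, 1 M), above the separated molecules. The Grimme value at that standard state is a barrier of 33.0 kcal/mol at ωB97M-V/def2-TZVP//B3LYP-D3(BJ)/def2-SVP in the gas phase, in free energy (low modes after Grimme, 1 M), above the separated molecules.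

What if you keep the geometries and change the method? Keeping the structures of the saddle point and of the minima on both sides as B3LYP-D3(BJ)/def2-SVP gave them, the barrier in electronic energy above the separated molecules in the gas phase is 11.1 kcal/mol at B3LYP-D3(BJ)/def2-SVP, 12.6 kcal/mol at B3LYP-D3(BJ)/def2-TZVP, 14.5 kcal/mol at PBE0-D3(BJ)/def2-SVP, 21.8 kcal/mol at ωB97X-D/def2-TZVP and 21.7 kcal/mol at ωB97M-V/def2-TZVP. Take the shifts one at a time: with B3LYP-D3(BJ)/def2-SVP as the reference, B3LYP-D3(BJ)/def2-TZVP//B3LYP-D3(BJ)/def2-SVP gives a barrier, counted from the separated molecules, that is 1.5 kcal/mol higher, in electronic energy in the gas phase. Then, with B3LYP-D3(BJ)/def2-SVP as the reference, PBE0-D3(BJ)/def2-SVP//B3LYP-D3(BJ)/def2-SVP gives a barrier, counted from the separated molecules, that is 3.4 kcal/mol higher, in electronic energy in the gas phase. Finally, with B3LYP-D3(BJ)/def2-SVP as the reference, ωB97X-D/def2-TZVP//B3LYP-D3(BJ)/def2-SVP gives a barrier, counted from the separated molecules, that is 10.7 kcal/mol higher, in electronic energy in the gas phase.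

Where does the step lead? The path ends with a -58.7 kcal/mol reaction energy at ωB97M-V/def2-TZVP//B3LYP-D3(BJ)/def2-SVP in the gas phase, in electronic energy, between the minima at the two ends of the path. The geometry's own method gives a -58.9 kcal/mol reaction energy at B3LYP-D3(BJ)/def2-SVP in the gas phase, in electronic energy, between the minima at the two ends of the path. The separated molecules show a -54.5 kcal/mol reaction energy at ωB97M-V/def2-TZVP//B3LYP-D3(BJ)/def2-SVP in the gas phase, in electronic energy, between the separate, relaxed molecules of the two sides. The blind forecast of -52.0 kcal/mol for the reaction energy in electronic energy between the separate, relaxed molecules of the two sides at ωB97M-V/def2-TZVP//B3LYP-D3(BJ)/def2-SVP in the gas phase turned out 2.5 kcal/mol too high.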